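How high is the barrier when an amide turns about the bond between its carbonyl carbon and a nitrogen that carries an aromatic ring? The step, each time, is a rotation about the carbon-nitrogen bond of an N-aryl amide. The labels in each drawing mark the carbonyl group, the nitrogen and the atoms attached to them. Behind the coordinates and energies stands OrbMol v2, a neural network potential.

Case A is `FC(F)(c1cc(c[c:5]([NH:4][C:3]([C@H:1]2NCCc3c2cccc3)=[O:2])c1)C(F)(F)F)F`. Its carbonyl carbon C3 bears O2 and joins through C1 to a saturated nitrogen ring fused to a benzene ring, with C1 standing next to the ring nitrogen. On N4 sit H4 and C5, the latter a member of a benzene ring with a pair of trifluoromethyl groups at its meta positions.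

Case B is `Cn1nc(CC(C)C)c([c:12]1[C:8](=[O:9])[NH:7][c:11]1nnc(s1)C(F)(F)F)Cl`. Here the carbonyl carbon C8 bears O9 and joins C12 of a pyrazole ring, whose neighbouring positions hold a chlorine atom and a methylated ring nitrogen, with an isobutyl group further round. N7 carries H7 and C11, a carbon of a thiadiazole ring with a trifluoromethyl group on its opposite carbon.

Case C is `O=C(N[C@H]1CCc2c(s[c:17]([NH:18][C:19](=[O:14])[C:13](OCC)=[O:15])n2)C1)c1cc(Cl)c(Cl)[nH]1`. The carbonyl carbon C19 bears O14 and joins C13, the carbonyl carbon of an ethyl ester, with O15 as its doubly bonded oxygen. N18 carries H18 and C17, a carbon of a thiazole ring fused to a saturated carbon ring; that ring holds a second amide leading to a dichlorinated pyrrole.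

These molecules differ in more than the groups beside the axis. How do the barriers rank across the cases? Each path is read at the form it leaves, at the transition state and at the form it reaches, and the carbonyl oxygen on the axis serves as the reference for naming sides.

Values are gas-phase electronic energy, counted from the first minimum. The computation gives a 13.2 kcal/mol barrier for case A. One starting conformer of each molecule was followed. C5 and H4 of case A trade places: C5 is on the side of O2 in the form it leaves, H4 in the form it reaches. C3-N4 of case A is 1.38 Å in the form it leaves, 1.46 Å at the saddle and 1.38 Å in the form it reaches. A turn about N4-C5 of case A comes with the motion, and the group joined through C3-C1 of case A turns as well. The second minimum of case A sits 1.4 kcal/mol above the first. OrbMol v2 imitates ωB97M-V/def2-TZVPD.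

A climb of 18.7 kcal/mol to the saddle point for case B comes next. In the form it leaves C11 of case B stands on the side of O9, and in the form it reaches H7 does. At the saddle point C8-N7 of case B comes to 1.44 Å; it is 1.37 Å in the form it leaves and 1.38 Å in the form it reaches. The group joined through C12-C8 of case B turns as well. Counted from the start, the final form of case B is 6.9 kcal/mol higher. One transition state was found per molecule, and more may exist.

The final path crosses a 23.8 kcal/mol barrier for case C. In the form it leaves C17 of case C stands on the side of O14, and in the form it reaches H18 does. C19-N18 of case C reads 1.44 Å in the transition structure, against 1.35 Å in the form it leaves and 1.37 Å in the form it reaches. The ester oxygen gives an extra distance to follow. At the transition state the distance H18···O15 of case C comes to 3.3 Å; it is 2.2 Å in the form it leaves and 4.0 Å in the form it reaches. A turn about C13-C19 of case C comes with the motion. The second minimum of case C sits 9.0 kcal/mol above the first. The barriers rise in the order case A, case B, case C.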